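`[CH:2]#[N+:6][S-:8].CO/[CH:7]=[CH:9]/C=O`

Two bonds have to be made, C2-C9 and S8-C7, two have to lose bond order, C2-N6 and C9-C7, and none has to be broken outright, in the reaction `[CH:2]#[N+:6][S-:8].CO/[CH:7]=[CH:9]/C=O>>CO[C@H:7]1[S:8][N:6]=[CH:2][C@@H:9]1C=O`. As drawn, from left to right, this step is a 1,3-dipolar cycloaddition of a nitrile sulfide to an alkene. The nitrile sulfide `[CH:2]#[N+:6][S-:8]` is a chain of three heavy atoms. C2 carries one hydrogen and no other substituent, and it is joined by a triple bond to N6. N6 bears the formal positive charge and is joined to S8, which bears the formal negative charge. The alkene `CO/[CH:7]=[CH:9]/C=O` has a double bond between C7 and C9, with one hydrogen on each of these carbons. C7 carries a methoxy group through its oxygen, C9 carries a formyl group, and the two groups are drawn trans across the double bond. The pairing as drawn joins C2, the carbon end of the nitrile sulfide, to C9, the carbon with the formyl group. It joins S8, the sulfur end, to C7, the carbon with the methoxy group. C9-C7 drops to a single bond. C2-N6, drawn triple in the reactant, is drawn double in the product. The formyl and methoxy groups hold no bond that changes, and they stay on the same carbons. The product `CO[C@H:7]1[S:8][N:6]=[CH:2][C@@H:9]1C=O` holds a new five-membered ring of one sulfur, one nitrogen and three carbons, and it carries no formal charges. C7 now bears sulfur, oxygen and hydrogen, C9 bears C2, the formyl carbon and hydrogen, and both are drawn as stereocentres. Barriers from the separated molecules, in electronic energy, in the gas phase, on geometries optimised at B3LYP-D3(BJ)/def2-SVP. From B3LYP-D3(BJ)/def2-SVP to B3LYP-D3(BJ)/def2-TZVP this step's barrier goes from 4.4 kcal/mol to 7.4 kcal/mol: by +3.0 kcal/mol. The class's own record, 462 steps computed alike: a median move of +3.0 kcal/mol, eight of ten from +2.2 kcal/mol to +4.2 kcal/mol: this step lies inside that span. What to allow for on a next step of this class computed alike: 1.2 kcal/mol around the barrier at B3LYP-D3(BJ)/def2-SVP with the class's median added, as in eight of ten or more of these steps. For this step the sum is 7.4 kcal/mol and the barrier at B3LYP-D3(BJ)/def2-TZVP 7.4 kcal/mol: 0.0 kcal/mol apart, within the allowance; without the median added the miss is 3.0 kcal/mol; this step is itself among the 462 steps counted.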